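`C[C:7]#[C:1]C.c1cc(O[BH:6]Oc2ccoc2)co1`

Notes on this one, for later. Reading the reacting atoms off the drawing: each carbon of the triple bond, C7 and C1, carries one methyl group, and the boron B6 carries the hydrogen H6 and two oxygen atoms. Each of those oxygens leads on to a furan ring, a five-membered ring that it joins at a carbon not bonded to the ring oxygen. Full scheme with labels: `C[C:7]#[C:1]C.c1cc(O[BH:6]Oc2ccoc2)co1>>C/[C:7](=[CH:1]\C)[B:6](Oc1ccoc1)Oc1ccoc1`. The step drawn here, read from left to right, is a hydroboration of an alkyne by a free monomeric borane, boron and hydrogen adding to one side over four centres.

The two partners are the alkyne `C[C:7]#[C:1]C`, a chain of four carbons with the triple bond in the middle, and the borane `[BH:6](Oc1ccoc1)Oc1ccoc1`, whose boron has three substituents and no formal charge. The two alkyne carbons are alike as drawn, and the labels alone tell them apart. The four centres are C7, C1, B6 and H6. Boron bonds to C7, and C7-B6 is a new bond. H6 ends up on C1, and C1-H6 is a new bond as well. B6-H6 breaks. The C7-C1 triple bond becomes a double bond. New in the product `C/[CH:1]=[C:7](\C)[B:6](Oc1ccoc1)Oc1ccoc1` is an alkene: C7 now bears boron and its methyl group, C1 bears the former H6 and its methyl group, and the drawing has the two methyl groups cis across the double bond, with B6 cis to the former H6. Boron now has a carbon substituent in place of its hydrogen.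

In this class two molecules meet at the saddle point; its barriers here are measured from the separated molecules, at B3LYP-D3(BJ)/def2-SVP, on that level's own geometries and harmonic frequencies, each gas ideal at 1 atm, 298.15 K. Zero-point energy, thermal enthalpy and entropy all change on the way up; the first two changes, and minus the temperature times the third, make the electronic barrier a free energy of activation. A correction of +13.8 kcal/mol leads from this step's barrier of 19.3 kcal/mol in electronic energy to 33.1 kcal/mol in free energy. +13.8 kcal/mol is the entropy term by itself: where two molecules moved and turned freely, one unit does so at the saddle point, and the rest has become vibration. +13.5 kcal/mol is the median correction over 76 of the class's steps, and +10.9 kcal/mol to +14.5 kcal/mol holds four in five of them; the step told here lies inside that range. An estimate for a further step of the class: its electronic barrier and 13.5 kcal/mol on top, give or take 2.6 kcal/mol; at least four counted steps in five bear that out. Here: 19.3 kcal/mol plus 13.5 kcal/mol makes 32.8 kcal/mol, against 33.1 kcal/mol computed: 0.3 kcal/mol apart, inside the margin.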